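`CC(C)/[CH:8]=[S+:9]/[O-:5].CS(=O)(=O)/[CH:1]=[CH:7]/C`

Student: When people quote "the barrier" of this step, which number do they mean?

Tutor: Start with the bonds. C8-C1 and O5-C7 are the two bonds to make, in the reaction `CC(C)/[CH:8]=[S+:9]/[O-:5].CS(=O)(=O)/[CH:1]=[CH:7]/C>>CC(C)[C@H:8]1[S:9][O:5][C@H:7](C)[C@H:1]1S(C)(=O)=O`. C8-S9 drops to a single bond, and C1-C7 drops to a single bond as well. As drawn, from left to right, this step is a 1,3-dipolar cycloaddition of a sulfine (a thiocarbonyl oxide) to an alkene. C8 carries the isopropyl group, C7 the methyl group and C1 the methylsulfonyl group. The ring of the product holds five atoms: C8, S9, O5, C7 and C1. The transition state is endo, with methylsulfonyl as the reference group.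

This path has one saddle point, and yet that saddle point carries several correct numbers. Which energy is being counted, and from which zero? How far apart do the numbers lie?

We begin with the bare electronic energy. Energies are given in electronic energy at ωB97M-V/def2-TZVP//B3LYP-D3(BJ)/def2-SVP in the gas phase, unless something else is named, and a barrier is counted from the separated molecules. On that footing the calculation gives a barrier in electronic energy above the separated molecules at ωB97M-V/def2-TZVP//B3LYP-D3(BJ)/def2-SVP in the gas phase that comes to 14.3 kcal/mol.

Now take the kinds of energy in turn, each one a new question about the same saddle point. What does zero-point energy do? Going from electronic energy to electronic energy with zero-point energy at B3LYP-D3(BJ)/def2-SVP in the gas phase raises the barrier, counted from the separated molecules, by 1.7 kcal/mol. The step then has a barrier in electronic energy with zero-point energy above the separated molecules at ωB97M-V/def2-TZVP//B3LYP-D3(BJ)/def2-SVP in the gas phase that comes to 16.0 kcal/mol.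

The enthalpy of activation is the difference in enthalpy between the saddle point and the separated molecules, which means the electronic energy difference with the zero-point energy, the thermal energy and the pressure-volume term included. Where does that leave this step? Going from electronic energy to enthalpy at B3LYP-D3(BJ)/def2-SVP in the gas phase moves the barrier, counted from the separated molecules, by 0.9 kcal/mol, which counts as about the same. For the same saddle point the calculation reports a barrier in enthalpy above the separated molecules at ωB97M-V/def2-TZVP//B3LYP-D3(BJ)/def2-SVP in the gas phase that comes to 15.2 kcal/mol.

Free energy is the next question, and here the harmonic treatment of the vibrations comes in. Going from electronic energy to free energy (harmonic, 1 atm) at B3LYP-D3(BJ)/def2-SVP in the gas phase raises the barrier, counted from the separated molecules, by 15.9 kcal/mol. The saddle point now carries a barrier in free energy (harmonic, 1 atm) above the separated molecules at ωB97M-V/def2-TZVP//B3LYP-D3(BJ)/def2-SVP in the gas phase that comes to 30.2 kcal/mol.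

How does a different treatment of the low modes change the number? Going from electronic energy to free energy (low modes after Grimme, 1 atm) at B3LYP-D3(BJ)/def2-SVP in the gas phase raises the barrier, counted from the separated molecules, by 16.4 kcal/mol. Alongside that shift stands a barrier in free energy (low modes after Grimme, 1 atm) above the separated molecules at ωB97M-V/def2-TZVP//B3LYP-D3(BJ)/def2-SVP in the gas phase that comes to 30.7 kcal/mol.

Last comes the standard state, the reference that every free energy has to name. Going from electronic energy to free energy (harmonic, 1 M) at B3LYP-D3(BJ)/def2-SVP in the gas phase raises the barrier, counted from the separated molecules, by 14.0 kcal/mol. That choice comes out as a barrier in free energy (harmonic, 1 M) above the separated molecules at ωB97M-V/def2-TZVP//B3LYP-D3(BJ)/def2-SVP in the gas phase that comes to 28.3 kcal/mol. Now apply the same choice of standard state to the low-mode treatment. Going from electronic energy to free energy (low modes after Grimme, 1 M) at B3LYP-D3(BJ)/def2-SVP in the gas phase raises the barrier, counted from the separated molecules, by 14.5 kcal/mol. This variant comes out as a barrier in free energy (low modes after Grimme, 1 M) above the separated molecules at ωB97M-V/def2-TZVP//B3LYP-D3(BJ)/def2-SVP in the gas phase that comes to 28.8 kcal/mol.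

Where does the step lead? The path ends with a -21.8 kcal/mol reaction energy in electronic energy between the minima at the two ends of the path at ωB97M-V/def2-TZVP//B3LYP-D3(BJ)/def2-SVP in the gas phase. The same path also has a -27.6 kcal/mol reaction energy in electronic energy between the minima at the two ends of the path at B3LYP-D3(BJ)/def2-SVP in the gas phase.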